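`[CH:4]#[N+:1][CH2-:8].COC[C:2]#[CH:9]>>COC[C:2]1=[CH:9][CH:4]=[N:1][CH2:8]1`

`[CH:4]#[N+:1][CH2-:8].CC(C)(C)[C:2]#[CH:9]>>CC(C)(C)[C:2]1=[CH:9][CH:4]=[N:1][CH2:8]1`

The two reactions shown share their class: either one, taken from left to right as drawn, is a 1,3-dipolar cycloaddition of a nitrile ylide to an alkyne.

The single change between the two structures is the group on C2: a methoxymethyl group in the methoxymethyl member, a tert-butyl group in the tert-butyl member. On the left-hand side of each reaction stand two molecules: the nitrile ylide, with N1 between C4 and the methylene end C8, and a terminal alkyne, with C2 triple-bonded to C9. The right-hand side is one molecule, a five-membered ring of C2, C9, C4, N1 and C8. In both members two bonds form, C4-C9 and C8-C2, and no link between two atoms is gone. The C9-C2 triple bond is a double bond in the ring, the carbon-nitrogen triple bond of the ylide likewise, and the formal charges on N1 and C8 are gone. On each side the changed group sits directly on C2, an atom whose bonds change.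

Which member has the lower, that is the more negative, reaction energy is said only for differences above 1.0 kcal/mol; the four numbers rest on the structures optimised at B3LYP-D3(BJ)/def2-SVP; gas phase and electronic energy are common to the four reaction energies; for both members the reaction energy is taken between the separate, relaxed molecules of the two sides, right-hand side less left-hand side.

At M06-2X/def2-TZVP the methoxymethyl member shows a reaction energy of -92.4 kcal/mol, the tert-butyl member one of -90.5 kcal/mol; the difference comes to 1.9 kcal/mol, and the lower value belongs to the methoxymethyl member.

At ωB97M-V/def2-TZVP, -96.6 kcal/mol is computed as the reaction energy of the methoxymethyl member, -94.8 kcal/mol as that of the tert-butyl member: a difference of 1.8 kcal/mol, and the methoxymethyl member lies lower.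

The difference, the tert-butyl member's reaction energy less the methoxymethyl member's, is what a formal exchange would cost or give: the tert-butyl member's reaction forwards together with the methoxymethyl member's backwards.

From M06-2X/def2-TZVP to ωB97M-V/def2-TZVP, -4.2 kcal/mol is the shift of the methoxymethyl member's reaction energy and -4.3 kcal/mol that of the tert-butyl member's; the difference between the two changes by 0.1 kcal/mol, from +1.9 kcal/mol to +1.8 kcal/mol.

Within the class (330 counted pairs from 305 reactions), signs aside, the median is 4.7 kcal/mol for a reaction energy's shift and 0.2 kcal/mol for a difference's change, and 0.5 kcal/mol bounds the change in eight pairs out of ten; a lower member is named at M06-2X/def2-TZVP in 187 pairs; at ωB97M-V/def2-TZVP that member stays lower in 174, gives way in none, and the call is too close in 13; this pair is one of the pairs counted for the class.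

On a further pair from this class, no correction is applied: the difference at M06-2X/def2-TZVP is taken over at ωB97M-V/def2-TZVP, and eight times out of ten that misses by 0.5 kcal/mol or less; in 174 of the 187 ranked pairs the lower member stays the same; one reaction energy alone shifts by 4.7 kcal/mol in the median, at least double the 0.2 kcal/mol of a difference; the accuracy of either level is not what these counts test.

In this pair the difference changes by 0.1 kcal/mol, within the rule's 0.5 kcal/mol; the methoxymethyl member stays the lower member, at M06-2X/def2-TZVP and at ωB97M-V/def2-TZVP.

How often such an estimate holds was counted on some computed cases of the class; for further cases it may hold less often.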